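`Br/[CH:8]=[CH:4]/[CH:2]=[CH2:6].N#CCOC(=O)[CH:1]=[CH2:5]`

Look at the carbons that will react, and at what sits on them. In the ester `[CH2:5]=[CH:1]C(=O)OCC#N`, C1 carries the ester group and C5 is a bare methylene end, and the alkoxy chain of that ester ends in a cyano group. The diene has a methylene end too, C6, and at its other end C8 carries the group that varies. Which groups are they? You meet them in this order: bromo in `[CH2:6]=[CH:2]/[CH:4]=[CH:8]/Br`, trifluoromethyl in `[CH2:6]=[CH:2]/[CH:4]=[CH:8]/C(F)(F)F`, fluoro in `[CH2:6]=[CH:2]/[CH:4]=[CH:8]/F` and methyl in `[CH2:6]=[CH:2]/[CH:4]=[CH:8]/C`. Sort them by the atom bound to C8: bromo and fluoro put a halogen atom there, while trifluoromethyl and methyl put a carbon there. In every member, then, the change sits directly on a reacting atom.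

What must happen? Take the bromo member as your drawing: `Br/[CH:8]=[CH:4]/[CH:2]=[CH2:6].N#CCOC(=O)[CH:1]=[CH2:5]>>N#CCOC(=O)[C@@H:1]1[CH2:6][CH:2]=[CH:4][C@@H:8](Br)[CH2:5]1`. Two bonds form, C6-C1 and C8-C5. C6-C2, C4-C8 and C1-C5 each drop to a single bond, and C2-C4 rises to a double bond. The same six bonds change in all four members, and the reacting atoms form a ring of six atoms at the transition state. The product is a cyclohexene with the ester group on C1 and the varied group on C8.

Now, what should the group on C8 do to the barrier? Here is how a forecaster reasoned from the structures alone. The forecaster reasoned that the ester and cyano groups left the alkene short of electrons, so the barrier should fall as the diene gained electron density. The forecaster argued that C8 would take on some positive character as its bond to C5 developed, and that a group sharing electrons with C8 would ease the climb. The methyl group should pass electron density into the diene, and the forecaster expected that the methyl member would have the lowest barrier. Bromine should pull weakly through its bond yet lend lone-pair density to C8, and the forecaster expected that the bromo member would come second. Fluorine should lend a lone pair too, but the forecaster judged that its stronger pull would outweigh that donation, and it expected that the fluoro member would come third. The trifluoromethyl group should only drain the diene, and the forecaster expected that the trifluoromethyl member would have the highest barrier.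

How high are the barriers, then? Barriers are counted from the separated molecules; unless something else is named they are given in electronic energy, in the gas phase, at ωB97M-V/def2-TZVP//B3LYP-D3(BJ)/def2-SVP. Each member's transition state is the exo one; the endo paths are not compared here. The blind forecast that the barriers would rise in the order the methyl member, the bromo member, the fluoro member and the trifluoromethyl member stays open: the calculation does not settle it: in rising order of the barrier in electronic energy above the separated molecules at ωB97M-V/def2-TZVP//B3LYP-D3(BJ)/def2-SVP in the gas phase: the fluoro member, 15.8 kcal/mol, and the methyl member, 15.9 kcal/mol, and the bromo member, 16.0 kcal/mol, and the trifluoromethyl member, 16.0 kcal/mol, about the same. The spread comes to a range of 0.2 kcal/mol between the lowest and the highest value of the barrier in electronic energy above the separated molecules at ωB97M-V/def2-TZVP//B3LYP-D3(BJ)/def2-SVP in the gas phase in the series. Beside it stands a range of 0.7 kcal/mol between the lowest and the highest value of the barrier in electronic energy above the separated molecules at B3LYP-D3(BJ)/def2-SVP in the gas phase in the series.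

Does anything else differ from member to member? Start with the reaction energy. The calculation reaches a reaction energy of -49.8 kcal/mol in electronic energy between the separate, relaxed molecules of the two sides at ωB97M-V/def2-TZVP//B3LYP-D3(BJ)/def2-SVP in the gas phase for the bromo member. Next comes a reaction energy of -48.7 kcal/mol in electronic energy between the separate, relaxed molecules of the two sides at ωB97M-V/def2-TZVP//B3LYP-D3(BJ)/def2-SVP in the gas phase for the trifluoromethyl member. Then you read a reaction energy of -49.1 kcal/mol in electronic energy between the separate, relaxed molecules of the two sides at ωB97M-V/def2-TZVP//B3LYP-D3(BJ)/def2-SVP in the gas phase for the fluoro member. Beside these stands a reaction energy of -45.8 kcal/mol in electronic energy between the separate, relaxed molecules of the two sides at ωB97M-V/def2-TZVP//B3LYP-D3(BJ)/def2-SVP in the gas phase for the methyl member.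

Now look at the transition state itself. What do the two new bonds measure there? C6-C1 at the transition state of the bromo member, 2.41 Å, is longer than C8-C5, 2.11 Å, and C8-C5 at the transition state of the trifluoromethyl member, 2.12 Å, is shorter than C6-C1, 2.44 Å. C6-C1 at the transition state of the fluoro member, 2.45 Å, is longer than C8-C5, 2.09 Å, and C6-C1 at the transition state of the methyl member, 2.42 Å, is longer than C8-C5, 2.10 Å.

How far have the bonds come by then? Bond orders are Wiberg bond orders in the IAO basis, at B3LYP-D3(BJ)/def2-SVP. The transition state is early in all four members. On average the two forming bonds stand at 35% of their change in bond order at the transition state of the methyl member, and on average the two forming bonds stand at 34% of their change in bond order at the transition state of the fluoro member. On average the two forming bonds stand at 35% of their change in bond order at the transition state of the bromo member, and on average the two forming bonds stand at 35% of their change in bond order at the transition state of the trifluoromethyl member. Two members also have a bond-by-bond statement: C8-C5 is further along than C6-C1 at the transition state of the fluoro member, and at the transition state of the methyl member, C8-C5 is further along than C6-C1.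

And how evenly do the bonds change? Here you read a synchronicity of 0.80 at the transition state of the bromo member and a synchronicity of 0.79 at the transition state of the trifluoromethyl member. The other two show a synchronicity of 0.78 at the transition state of the fluoro member and a synchronicity of 0.78 at the transition state of the methyl member.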